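`C[CH:1](C)[N+:2](N)(N)/C=[C-:5]/N`

C1-C5 and C1-N2 are the two bonds at stake in this reaction: `C[CH:1](C)[N+:2](N)(N)/C=[C-:5]/N>>C[CH:1](C)/[C:5](N)=C\[N:2](N)N`. A class here gathers steps in which the same bonds change; in this step a carbon-carbon bond forms and a carbon-nitrogen bond breaks; its fellow members are steps that start from one molecule, from a public data set, recomputed here. For the class it counts which bonds change and which of them share an atom, nothing else in the molecule; no member has more than 10 non-hydrogen atoms. The reactant is a neutral molecule that carries two formal charges, plus on N2 and minus on C5. N2 is a four-bonded nitrogen: it holds two amino groups, the isopropyl group through C1, and a vinyl carbon. That vinyl carbon has one hydrogen and a double bond to C5. C5 has no hydrogen; besides the double bond it holds one amino group, which stands across the double bond from N2. C1 is the central carbon of the isopropyl group, with two methyl groups and one hydrogen on it, and C1-N2 is its one link to the rest of the molecule. Between C1 and C5 in the drawing lie N2 and the vinyl carbon, so the reacting partners start three bonds apart. For a chemist planning this on a page, the job is plain: C1-N2 breaks and C1-C5 forms. In the product, C5 is uncharged and bears the isopropyl group, on the same side of the double bond as N2, alongside its amino group. N2, uncharged too, is now a three-bonded nitrogen. In this class one molecule passes through the saddle point; its barriers here are measured from the minimum at the reactant end of the path, at B3LYP-D3(BJ)/def2-SVP, on that level's own geometries and harmonic frequencies, the gas ideal at 1 atm, 298.15 K. To the electronic barrier are added the changes in zero-point energy and thermal enthalpy and the entropy term, which is minus the temperature times the change in entropy. -3.0 kcal/mol: that is the correction of this step, whose barrier is 39.4 kcal/mol in electronic energy and 36.4 kcal/mol in free energy. One molecule keeps its translation and nearly all its rotation: the entropy term alone comes to -0.9 kcal/mol. The class is counted over 135 steps: their median correction is -1.6 kcal/mol, and four in five of them fall between -3.1 kcal/mol and -0.2 kcal/mol; the step told here lies inside that range. An estimate for a further step of the class: its electronic barrier with 1.6 kcal/mol taken off, give or take 1.5 kcal/mol; at least four counted steps in five bear that out. Here: 39.4 kcal/mol less 1.6 kcal/mol leaves 37.8 kcal/mol, against 36.4 kcal/mol computed: 1.4 kcal/mol apart, inside the margin. B3LYP-D3(BJ)/def2-SVP puts this step's electronic barrier too low: on the same geometries ωB97M-V/def2-TZVP gives 46.9 kcal/mol.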